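`CC(=O)[N-:5][N+:9](C)=[CH2:6].C[C:3](C)=[CH2:7]`

Which bonds have to be made and broken at N5, C3, C6 and C7 in `CC(=O)[N-:5][N+:9](C)=[CH2:6].C[C:3](C)=[CH2:7]>>CC(=O)[N:5]1[N:9](C)[CH2:6][CH2:7][C:3]1(C)C`?

The step drawn here, read from left to right, is a 1,3-dipolar cycloaddition of an azomethine imine to an alkene. Two bonds have to be made: C6-C7 and N5-C3. The bonds given up are double bonds, and each keeps a single bond between its atoms: C6-N9 drops to a single bond, and C7-C3 drops to a single bond.

Take the left side one molecule at a time. The azomethine imine is a chain of C6, N9 and N5. C6 is a methylene end, double-bonded to N9. N9 carries a methyl group and the positive formal charge. N5 is bonded to N9, carries the negative formal charge, and bears an acetyl group through its carbonyl carbon. The partner is isobutene: C7 is its methylene end, and C3 bears two methyl groups.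

On the right stands `CC(=O)[N:5]1[N:9](C)[CH2:6][CH2:7][C:3]1(C)C`, one neutral molecule. It has a single five-membered ring, made of three carbons and two neighbouring nitrogens. C3 is now bonded to N5, C7 and two methyl groups, with no hydrogen on it. C6 and C7 are now adjacent methylene groups.

A reaction energy is the difference between the separate, relaxed molecules of the two sides; only the level of the energy changes: the geometries are those of B3LYP-D3(BJ)/def2-SVP; the energies are electronic, in the gas phase. This step's reaction energy is -46.5 kcal/mol at B3LYP-D3(BJ)/def2-SVP and -48.4 kcal/mol at ωB97M-V/def2-TZVP; that is a shift of -1.9 kcal/mol. In this class, with 238 steps counted, shifts run from -2.9 kcal/mol to -0.7 kcal/mol in eight cases of ten, with a median of -1.9 kcal/mol; this step, one of those counted, lies inside that span. For a further step in this class, take 1.9 kcal/mol off the value at B3LYP-D3(BJ)/def2-SVP, and the result estimates its reaction energy at ωB97M-V/def2-TZVP; the margin is 1.2 kcal/mol, that span's farthest reach from its median; what the margin covers is the shift's spread among the counted steps, not the error of either level. Worked on this step, -46.5 kcal/mol less 1.9 kcal/mol makes -48.4 kcal/mol: the value at ωB97M-V/def2-TZVP, to the tenth.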